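Let us start with what is drawn. In `C#C[CH2:2][Br:5]` the carbon C2 is a methylene group that carries the bromine Br5 on one side and an ethynyl group on the other. In `O[O-:3]` the oxygen O3 carries the formal negative charge and is bonded to a second oxygen, which bears a hydrogen. On the way to `C#C[CH2:2][O:3]O` and `[Br-:5]` the bond O3-C2 forms and the bond C2-Br5 breaks, all in the same step.

What would one say with no computer at hand? The forecaster reasoned that a primary carbon should leave the approach of the nucleophile open. It expected the neighbouring triple bond to spread out the negative charge at the transition state, which should ease the climb. The forecaster judged bromide to be a good leaving group, and it thought that the lone pairs on the adjacent oxygen would make the attacking pair more reactive. Against all this, the forecaster argued that the continuum would stabilise the localised charge of the small anion more than the spread-out charge of the transition state, so the climb should not vanish. For the reaction energy it expected a stronger bond to replace a weaker one and the charge to move onto a large, easily solvated ion. The forecaster thought that the oxygen-oxygen link would weaken the new bond somewhat.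

Now we need an energy, and with it a convention: energies are given in electronic energy at ωB97M-V/def2-TZVP//B3LYP-D3(BJ)/ma-def2-SVP (with p functions on hydrogen) in a conductor-like polarizable continuum model of acetonitrile, unless something else is named, and a barrier is counted from the separated molecules; the geometries were optimised in that medium too. For this saddle point the calculation finds a 1.7 kcal/mol barrier in electronic energy above the separated molecules at ωB97M-V/def2-TZVP//B3LYP-D3(BJ)/ma-def2-SVP (with p functions on hydrogen) in a conductor-like polarizable continuum model of acetonitrile. The blind forecast of 12.0 kcal/mol for the barrier in electronic energy above the separated molecules at ωB97M-V/def2-TZVP//B3LYP-D3(BJ)/ma-def2-SVP (with p functions on hydrogen) in a conductor-like polarizable continuum model of acetonitrile was 10.3 kcal/mol too high. Across the whole step we get a reaction energy of -50.5 kcal/mol in electronic energy between the separate, relaxed molecules of the two sides at ωB97M-V/def2-TZVP//B3LYP-D3(BJ)/ma-def2-SVP (with p functions on hydrogen) in a conductor-like polarizable continuum model of acetonitrile. On that quantity, the blind forecast of -30.0 kcal/mol for the reaction energy in electronic energy between the separate, relaxed molecules of the two sides at ωB97M-V/def2-TZVP//B3LYP-D3(BJ)/ma-def2-SVP (with p functions on hydrogen) in a conductor-like polarizable continuum model of acetonitrile was 20.5 kcal/mol too high.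

That one saddle point can be quoted in other ways, so let us walk through the kinds of energy. Zero-point energy is the vibrational energy that a molecule keeps even in its lowest vibrational state. Adding it, going from electronic energy to electronic energy with zero-point energy at B3LYP-D3(BJ)/ma-def2-SVP (with p functions on hydrogen) in a conductor-like polarizable continuum model of acetonitrile moves the barrier, counted from the separated molecules, by 0.5 kcal/mol, which counts as about the same. One kind further, going from electronic energy to enthalpy at B3LYP-D3(BJ)/ma-def2-SVP (with p functions on hydrogen) in a conductor-like polarizable continuum model of acetonitrile moves the barrier, counted from the separated molecules, by 0.3 kcal/mol, which counts as about the same. Then comes the free energy, where going from electronic energy to free energy (harmonic, 1 atm) at B3LYP-D3(BJ)/ma-def2-SVP (with p functions on hydrogen) in a conductor-like polarizable continuum model of acetonitrile raises the barrier, counted from the separated molecules, by 10.3 kcal/mol. With the low modes treated differently and the standard state changed, we arrive at a 10.6 kcal/mol barrier in free energy (low modes after Grimme, 1 M) above the separated molecules at ωB97M-V/def2-TZVP//B3LYP-D3(BJ)/ma-def2-SVP (with p functions on hydrogen) in a conductor-like polarizable continuum model of acetonitrile.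

From where do we count? The two partners can form a complex, and that is a second starting point. Counting from it, we have a 7.9 kcal/mol barrier in electronic energy above the complex of the two partners at ωB97M-V/def2-TZVP//B3LYP-D3(BJ)/ma-def2-SVP (with p functions on hydrogen) in a conductor-like polarizable continuum model of acetonitrile.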